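The forecaster's first thought starts from this drawing on the board: `N1=C(c2ccccc2)O[C@@H]([CH:4]=[CH2:6])[C@@H]1CO.C1CCCC(C1)[C:7]#[N+:9][O-:2]>>C(O)[C@@H]1N=C(c2ccccc2)O[C@H]1[C@@H:4]1[CH2:6][C:7](=[N:9][O:2]1)C1CCCCC1`. In kind, the step is a cycloaddition of a nitrile oxide to a terminal alkene. The forecaster was given the structures, the changing bonds, the method and the questions, and no number. The forecaster expected the two new bonds to form in a single step at unequal rates.

Let us read the drawing with it. The substrate has a five-membered ring holding one nitrogen and one oxygen, with a phenyl group on the carbon between them. That ring also carries a hydroxymethyl group. On the ring carbon next to the oxygen sits the alkene unit of C4 and C6, with C6 as the terminal carbon. In the other reactant, C7 carries the cyclohexyl group and is joined to N9, which is joined to O2. In the product, C6-C7 and C4-O2 are new bonds, and C4, C6, C7, N9 and O2 make up a new ring.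

The forecaster pictured C6 as an open terminal carbon, and it pictured C4 as encumbered by the ring it carries. The forecaster argued that the oxygen end would interact at longer range, being the more electronegative atom with the more contracted orbitals, but that reasoning is mistaken, since contracted orbitals need a closer approach to overlap. It also expected the ring at C4 and the electron-withdrawing ring oxygen to stretch the gap between the two contacts slightly. The forecaster concluded that C6-C7 should be the short contact and C4-O2 the longer one at the saddle point.

The forecaster thought of nitrile oxides as reactive dipoles, and it expected this to keep the intrinsic barrier in check. It judged that the unactivated alkene would gain little electronic help. The forecaster assumed that much of the cost would lie in bending the nearly linear dipole and distorting the alkene. It pictured the two partners held in contact by attractive forces, and it reasoned that losing part of that attraction at the saddle point would add to the barrier. The forecaster concluded from this balance what the barrier should be.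

Now the calculation. The neural network potential OrbMol v2 gave both geometries and energies. The potential was fitted to ωB97M-V with def2-TZVPD. A small network taught on related steps at the potential's target DFT level corrected both geometries and energies. Numbers mean gas-phase electronic energy, measured from the complex of both partners.

We look at the carbon-carbon contact. The optimised saddle point has C6-C7 at 2.18 Å. The forecast of 2.21 Å for C6-C7 is 0.03 Å longer than the calculated value.

Now the carbon-oxygen contact, where the same structure has a C4-O2 distance of 2.24 Å in the transition structure. The forecast of 2.40 Å for C4-O2 is 0.16 Å longer than the calculated value.

The new ring of the product carries C6-C7 of length 1.51 Å at the end of the path and a C4-O2 distance of 1.44 Å at the path's end.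

How far have the bonds come at the saddle point? GFN2-xTB provided the Wiberg bond orders and the charges. The two new bonds show a C6-C7 bond order of 0.27 in the transition structure and a C4-O2 bond order of 0.20. The same structure also has a C6-C4 bond order of 1.68, a C7-N9 bond order of 2.11 and an N9-O2 bond order of 1.36.

Now the energies. The step as a whole has an energy of reaction of -46.2 kcal/mol between the minima at either end. For the saddle point itself we have a barrier of 17.8 kcal/mol. The blind forecast of 14.0 kcal/mol for the barrier lies 3.8 kcal/mol under the calculated value. A single arrangement and conformer of the partners was followed, and a lower one may exist.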